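How high is the climb when a ring carbon trades one heteroatom for another inside a single molecule?

We put the step on the board: `CS[C:1](=[S:3])[O:2][c:7]1ccccc1F>>CS[C:1]([S:3][c:7]1ccccc1F)=[O:2]`. The step drawn here, read from left to right, is a 1,3 shift of an aryl group from oxygen to sulfur in O-aryl thiono compounds.

We start on the left. C1 carries a methylthio group, a double bond to S3 and a single bond to O2, and O2 links C1 to C7 of a benzene ring. A fluorine stands on the ring carbon next to C7. On the right, the ring is bonded to S3, and O2 is now a carbonyl oxygen on C1. Reading across the arrow, C7-S3 forms and C7-O2 breaks. Between the two heteroatoms, O2-C1 rises to a double bond and C1-S3 drops to a single bond.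

We need one convention on the board before we go on: the bond orders are of Wiberg's kind, in the IAO basis and the charges are IAO charges, at B3LYP-D3(BJ)/def2-SVP.

Now we can ask what is open. How stretched are the two bonds at C7 at the saddle point? Does one of them stand further along than the other? Which atoms give up electrons and which take them on?

We take the lengths to begin with. Our two anchors are C7-O2 at 1.39 Å at the reactant end of the path and C7-S3 at 1.78 Å at the product end of the path. The optimised structure between them has C7-S3 at 2.29 Å and C7-O2 at 1.85 Å at the transition state.

Lengths of two different bonds are hard to compare by eye, so we turn to bond orders. At C7 we find a C7-S3 bond order of 0.53 and a C7-O2 bond order of 0.44. C7-S3 has covered 52% of the way to its product bond order, and C7-O2 has covered 54% of the way to its product bond order. At the transition state, C7-O2 and C7-S3 are about equally far along, and the calculation assigns the pair a synchronicity of 0.98 at the transition state. The bonds at C1 show an O2-C1 bond order of 1.42 at the transition state and a C1-S3 bond order of 1.33. The saddle point is central, and the path runs in one stage.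

What about the electrons? For the oxygen we set O2 with a charge of -0.29 e at the reactant end of the path beside O2 with a charge of -0.37 e at the transition state. For the sulfur we set S3 with a charge of -0.14 e at the reactant end of the path beside S3 with a charge of -0.02 e at the transition state. The migrating carbon itself has C7 with a charge of 0.16 e at the reactant end of the path, and then C7 with a charge of 0.11 e at the transition state.

That leaves the height of the climb, and where the path comes to rest. For the energies, unless something else is named, an energy here is an electronic energy at M06-2X/def2-TZVP on geometries from B3LYP-D3(BJ)/def2-SVP in the gas phase and a barrier is counted from the minimum at the reactant end of the path. To get across, the molecule faces a 44.3 kcal/mol barrier in electronic energy above the minimum at the reactant end of the path at M06-2X/def2-TZVP//B3LYP-D3(BJ)/def2-SVP in the gas phase. The step closes with a -15.4 kcal/mol reaction energy in electronic energy between the minima at the two ends of the path at M06-2X/def2-TZVP//B3LYP-D3(BJ)/def2-SVP in the gas phase.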